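Notes to self, starting at the reactant end of the path, where every bond is still as drawn on the left of the arrow. The whole step is `C[Si](C)(C)C[N:9]=[N+:1]=[N-:6].O=[N+]([O-])[CH:3]=[CH2:8]>>C[Si](C)(C)C[N:9]1[N:1]=[N:6][CH2:8][C@@H:3]1[N+](=O)[O-]`.

Left side first, the azide chain. N9 carries a methylene that leads on to a silicon with three methyl groups. N9 is double-bonded to N1, N1 holds the positive formal charge and is double-bonded to N6, and N6 holds the negative one. The other molecule is a two-carbon alkene: C3 bears the nitro group and one hydrogen, and C8 is the methylene end, joined to C3 by the double bond.

The step drawn here, read from left to right, is a 1,3-dipolar cycloaddition of an azide to an alkene.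

Reading across the arrow, there are two new bonds: N9-C3 forms and N6-C8 forms. They close a ring, and the ring as drawn on the right has five atoms: N9, N1, N6, C8 and C3. C3-C8 drops to a single bond, and N9-N1 drops to a single bond. The nitro group stays on C3 and the silicon chain stays on N9. The formal charges on N1 and N6 are gone on the right, while the nitro group keeps its own pair.

Convention for these notes: unless something else is named, an energy here is an electronic energy at B3LYP-D3(BJ)/def2-SVP in the gas phase and a barrier is counted from the complex of the two partners. Also, bond orders are Wiberg bond orders in the IAO basis and charges are IAO charges.

Two pairs to watch along the path are N9 with C3 and N6 with C8. 24% of the way along the stretch of the path in which the bonds change, the electronic energy at B3LYP-D3(BJ)/def2-SVP in the gas phase lies 11.3 kcal/mol above the complex of the two partners; N9-C3 measures 2.35 Å (bond order 0.13), N6-C8 measures 2.31 Å (0.18).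

Where does the transition state lie? The transition state is reached at 47% of the stretch of the path in which the bonds change.

How high does it stand? The calculation gives a barrier of 15.5 kcal/mol in electronic energy above the complex of the two partners at B3LYP-D3(BJ)/def2-SVP in the gas phase. Beside it stands a barrier of 19.8 kcal/mol in electronic energy above the complex of the two partners at ωB97M-V/def2-TZVP//B3LYP-D3(BJ)/def2-SVP in the gas phase.

How far have the bond changes come there? Judged by how far the bond changes have come at the transition state, 36% on average (under 40% early, over 60% late), the transition state is early; the per cent of the stretch says where it lies on the way, which is another measure. Along the path the bonds change in one stage.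

Back to the pairs N9-C3 and N6-C8 once more. 74% of the way along the stretch of the path in which the bonds change, the electronic energy at B3LYP-D3(BJ)/def2-SVP in the gas phase lies 4.6 kcal/mol above the complex of the two partners; N9-C3 measures 1.87 Å (bond order 0.65), N6-C8 measures 1.70 Å (0.81). The point at 74% of that stretch is not the path's end: its energy stands 28.2 kcal/mol above the minimum at the product end of the path. The step as drawn has a reaction energy that comes to -23.6 kcal/mol in electronic energy between the minima at the two ends of the path at B3LYP-D3(BJ)/def2-SVP in the gas phase.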